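What bonds change when this open-chain molecule closes its ring, and how high is the barrier of that step? An isobutyl group and a methyl group stand next to the reacting atoms in the reaction as drawn, `CC(C)C[C:1]([N-:2][N+:3]#[C:4]C)=[O:8]>>CC(C)C[c:1]1[n:2][n:3][c:4](C)[o:8]1`. As drawn, from left to right, this step is a ring closure of an N-acyl nitrile imine to a 1,3,4-oxadiazole.

The isobutyl group sits on C1 through its methylene carbon, and the methyl group sits on C4. The reactant has a chain of four reacting atoms, C1, N2, N3 and C4, with O8 as a branch on C1. C1 is a carbonyl carbon: it holds O8 by a double bond and N2 by a single bond. N2 bears a formal negative charge and has two neighbours, C1 and N3. N3 bears a formal positive charge and is joined to C4 by a triple bond. The neighbours of C4 are N3 and the methyl carbon. The reactant is neutral overall, with its two formal charges on adjacent nitrogens.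

O8 and C4 are the two ends of the stretch O8, C1, N2, N3, C4, and they are unbonded in the reactant. C4-O8 forms, and it is the one bond that forms; no bond breaks. Three other bonds change order as drawn. C1-O8 drops to a single bond. N2-C1 rises to a double bond. C4-N3 drops from a triple to a double bond.

The product `C[c:4]1[n:3][n:2][c:1](CC(C)C)[o:8]1` holds a five-membered ring of two carbons, two nitrogens and one oxygen. In it O8 bears both C1 and C4, and N2 and N3 bear no formal charge.

Counted from the reactant at its lowest located minimum; in this class one molecule passes through the saddle point; all at B3LYP-D3(BJ)/def2-SVP, geometries and harmonic frequencies too, as an ideal gas at 298.15 K and 1 atm. From electronic to Gibbs free energy a barrier adds three changes: zero-point energy, thermal enthalpy, and entropy times minus the temperature. This reaction's barrier: 6.5 kcal/mol in electronic energy, 7.8 kcal/mol in free energy; the correction is +1.3 kcal/mol. One molecule keeps its translation and nearly all its rotation: the entropy term alone comes to +2.2 kcal/mol. Over 97 counted reactions of the class: a median of +0.8 kcal/mol, +0.4 kcal/mol to +1.4 kcal/mol for four in five; here it lies inside that range. For a further reaction of the class: its electronic barrier plus 0.8 kcal/mol, margin 0.6 kcal/mol: enough in at least four of five counted reactions. Here: 7.3 kcal/mol by the sum, 7.8 kcal/mol by the calculation: 0.5 kcal/mol apart, inside the margin.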